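`C[CH2:6]/[C:5](=[CH:8]\C(=O)O)[NH2:1]`

Two bonds carry this step: C6-C8 forms and C6-C5 breaks. In the starting material `C[CH2:6]/[C:5](=[CH:8]\C(=O)O)[NH2:1]` the methylene carbon C6 of the ethyl group hangs on C5, the alkene carbon that also bears the amino nitrogen N1. The neighbouring alkene carbon C8 carries one hydrogen and the acid group. In the product `C[CH2:6][CH:8](C(=O)O)[C-:5]=[NH2+:1]` the ethyl group stands on C8, next to the acid group. As drawn, C5-C8 drops to a single bond and C5-N1 rises to a double bond, which leaves a formal negative charge on C5 and a formal positive charge on N1. C5 is then bonded to C8 and N1 alone.

So the ethyl group walks from one carbon to its neighbour. At the saddle point C5, C6 and C8 form a three-membered ring, and the changing bond C5-N1 lies outside that ring.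

A synthetic chemist reading this asks plain things. How high is the climb for such a shift of an alkyl group? How much energy does the charge-separated product cost against the starting enamine? And how far does the barrier depend on the level that is named beside it?

The convention comes before any energy: the level is B3LYP-D3(BJ)/def2-SVP in the gas phase and the energies are given in electronic energy, unless something else is named; a barrier is counted from the minimum at the reactant end of the path. The saddle point and the minima on both sides were optimised at that level, and every other level is a single point on those structures.

For the climb itself the calculation finds a barrier of 86.9 kcal/mol in electronic energy above the minimum at the reactant end of the path at B3LYP-D3(BJ)/def2-SVP in the gas phase. The cost of the product comes out as a reaction energy of 43.8 kcal/mol in electronic energy between the minima at the two ends of the path at B3LYP-D3(BJ)/def2-SVP in the gas phase.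

What does the dispersion term contribute? Leaving it out gives a barrier of 87.0 kcal/mol in electronic energy above the minimum at the reactant end of the path at B3LYP/def2-SVP//B3LYP-D3(BJ)/def2-SVP in the gas phase. Put as a shift, at B3LYP-D3(BJ)/def2-SVP, in electronic energy, the D3(BJ) dispersion term moves the barrier, counted from the minimum at the reactant end of the path, by 0.1 kcal/mol, which counts as about the same.

Next in line stands the first of the two single points with another basis set, which yields a barrier of 86.6 kcal/mol in electronic energy above the minimum at the reactant end of the path at M06-2X/def2-TZVP//B3LYP-D3(BJ)/def2-SVP in the gas phase. Against the geometry's own level, in electronic energy in the gas phase, the change from B3LYP-D3(BJ)/def2-SVP to M06-2X/def2-TZVP//B3LYP-D3(BJ)/def2-SVP moves the barrier, counted from the minimum at the reactant end of the path, by 0.3 kcal/mol, which counts as about the same. The product there costs a reaction energy of 42.2 kcal/mol in electronic energy between the minima at the two ends of the path at M06-2X/def2-TZVP//B3LYP-D3(BJ)/def2-SVP in the gas phase.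

The remaining single point has a barrier of 85.5 kcal/mol in electronic energy above the minimum at the reactant end of the path at ωB97M-V/def2-TZVP//B3LYP-D3(BJ)/def2-SVP in the gas phase. For the product it has a reaction energy of 39.9 kcal/mol in electronic energy between the minima at the two ends of the path at ωB97M-V/def2-TZVP//B3LYP-D3(BJ)/def2-SVP in the gas phase. As for the barrier, in electronic energy in the gas phase, the change from B3LYP-D3(BJ)/def2-SVP to ωB97M-V/def2-TZVP//B3LYP-D3(BJ)/def2-SVP lowers the barrier, counted from the minimum at the reactant end of the path, by 1.4 kcal/mol.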